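`CC(=O)[C:3](=[CH2:4])/[CH:2]=[CH:7]\[CH3:5]`

Start with what sits where on the drawing, and keep your eye on the two ends of the chain. C5 is a methyl carbon. It carries H5 and is bonded to C7. C7 is double-bonded to C2, C2 is singly bonded to C3, and C3 is double-bonded to C4, a methylene end. C3 also carries the acetyl group, and that puts the group right next to the receiving carbon, C4. Here is the step as drawn: `CC(=O)[C:3](=[CH2:4])/[CH:2]=[CH:7]\[CH3:5]>>CC(=O)/[C:3]([CH3:4])=[CH:2]/[CH:7]=[CH2:5]`. As drawn, from left to right, this step is a [1,5]-sigmatropic hydrogen shift.

Which bonds have to change? H5-C5 breaks and H5-C4 forms. In the drawing, C5-C7 and C2-C3 each rise to a double bond, while C7-C2 and C3-C4 each drop to a single bond.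

What would you have expected from the structures alone? The forecaster reasoned that the linear conjugation gained in the product and the polarizing acetyl group should take something off the barrier of a plain pentadiene. The forecaster reasoned that H5-C5 and H5-C4 would change in step because H5 would be shared between two carbons in a cyclic transition state. The forecaster judged that the slope of the step would pull the transition state toward the reactant, but that it would still be central. The path should be one smooth event with no plateau on the way.

Now walk the path from the reactant end. Two conventions come with the numbers: barriers are counted from the minimum at the reactant end of the path; unless something else is named they are given in electronic energy, in the gas phase, at B3LYP-D3(BJ)/def2-SVP. Bond orders are Wiberg bond orders in the IAO basis. Watch H5 between its two carbons, C5 and C4: 6% into the stretch of the path in which the bonds change, the electronic energy at B3LYP-D3(BJ)/def2-SVP in the gas phase stands at 13.4 kcal/mol above the minimum at the reactant end of the path; H5-C4 is 1.99 Å long (bond order 0.06), H5-C5 is 1.11 Å long (0.89).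

Now the summit. Where does the transition state lie? The transition state lies at 50% of the stretch of the path in which the bonds change. The blind forecast that the transition state would be central holds: the two forming and breaking bonds have made 49% of their change in bond order at the transition state, on average: by that measure (under 40% early, over 60% late) it is central; where it lies on the way, in per cent of the stretch, is another measure.

Do H5-C5 and H5-C4 change together, or one after the other? H5-C5 reaches half of its change at 49% of the stretch of the path in which the bonds change, and H5-C4 reaches half of its change at 50% of that stretch. At the transition state, H5-C5 and H5-C4 are about equally far along. The blind forecast that the two bonds would change together along the path is left without a verdict here.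

How high does the path go? The calculation gives a 35.1 kcal/mol barrier in electronic energy above the minimum at the reactant end of the path at ωB97M-V/def2-TZVP//B3LYP-D3(BJ)/def2-SVP in the gas phase. Beside it stands a 30.6 kcal/mol barrier in electronic energy above the minimum at the reactant end of the path at B3LYP-D3(BJ)/def2-SVP in the gas phase. The blind forecast of 32.0 kcal/mol for the barrier in electronic energy above the minimum at the reactant end of the path at B3LYP-D3(BJ)/def2-SVP in the gas phase was 1.4 kcal/mol too high, which counts as a hit. As for the shape of the path, the blind forecast that the path would run in one stage holds: the path runs in one stage.

Return now to H5 and its new partner C4: 77% into the stretch of the path in which the bonds change, the electronic energy at B3LYP-D3(BJ)/def2-SVP in the gas phase stands at 18.8 kcal/mol above the minimum at the reactant end of the path; H5-C4 is 1.13 Å long (bond order 0.83), H5-C5 is 1.81 Å long (0.11). The point at 77% of that stretch is not the path's end: its energy stands 21.4 kcal/mol above the minimum at the product end of the path. The calculation finds a reaction energy of -2.6 kcal/mol in electronic energy between the minima at the two ends of the path at B3LYP-D3(BJ)/def2-SVP in the gas phase.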